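Question: for the step `COCC(COC)=[S:1].C[C:3](=[O:2])[O:4][OH:6]>>COCC(COC)=[S:1]=[O:6].C[C:3]([OH:2])=[O:4]`, what barrier does each level of theory give when the structures stay as optimised at one level, and how far does each number lie from the value at that level?

Two bonds form, S1-O6 and H6-O2, and two break, O6-H6 and O6-O4. The oxygen O6 leaves O4, gives up H6 and ends on S1, while H6 ends on O2. In the drawing, O4-C3 rises to a double bond and C3-O2 drops to a single bond. The sulfur end of `COCC(=S)COC` becomes that of `COCC(COC)=S=O`, and the peracid `CC(=O)OO` becomes the carboxylic acid `CC(=O)O`. The step drawn here, read from left to right, is an oxidation of a thiocarbonyl compound at sulfur to a sulfine (a thiocarbonyl oxide) by a peracid.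

The saddle point and the minima on both sides were optimised at B3LYP-D3(BJ)/def2-SVP, and every other level here is a single point on those structures. What barrier does each level give to this saddle point? What reaction energy does each give? How far does each barrier lie from the one at the geometry's own level?

The level is B3LYP-D3(BJ)/def2-SVP in the gas phase and the energies are given in electronic energy, unless something else is named; a barrier is counted from the separated molecules. The reference for all that comes next is a 4.4 kcal/mol barrier in electronic energy above the separated molecules at B3LYP-D3(BJ)/def2-SVP in the gas phase. The first single point yields a 16.9 kcal/mol barrier in electronic energy above the separated molecules at M06-2X/6-311+G(d,p)//B3LYP-D3(BJ)/def2-SVP in the gas phase. The second keeps the same functional, takes another basis set and gives a 19.2 kcal/mol barrier in electronic energy above the separated molecules at M06-2X/def2-TZVP//B3LYP-D3(BJ)/def2-SVP in the gas phase. Turning to another functional on that basis set, the calculation finds a 9.4 kcal/mol barrier in electronic energy above the separated molecules at PBE0-D3(BJ)/def2-TZVP//B3LYP-D3(BJ)/def2-SVP in the gas phase. The last functional in the series, again on that basis set, has a 16.1 kcal/mol barrier in electronic energy above the separated molecules at ωB97M-V/def2-TZVP//B3LYP-D3(BJ)/def2-SVP in the gas phase.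

Now the reaction energies, the sulfine and the carboxylic acid set against the thiocarbonyl compound and the peracid. The reference here is a reaction energy in electronic energy between the separate, relaxed molecules of the two sides at B3LYP-D3(BJ)/def2-SVP in the gas phase that comes to -38.8 kcal/mol. The first single point yields a reaction energy in electronic energy between the separate, relaxed molecules of the two sides at M06-2X/6-311+G(d,p)//B3LYP-D3(BJ)/def2-SVP in the gas phase that comes to -40.0 kcal/mol. The second gives a reaction energy in electronic energy between the separate, relaxed molecules of the two sides at M06-2X/def2-TZVP//B3LYP-D3(BJ)/def2-SVP in the gas phase that comes to -50.2 kcal/mol. The third has a reaction energy in electronic energy between the separate, relaxed molecules of the two sides at PBE0-D3(BJ)/def2-TZVP//B3LYP-D3(BJ)/def2-SVP in the gas phase that comes to -52.1 kcal/mol. The fourth comes with a reaction energy in electronic energy between the separate, relaxed molecules of the two sides at ωB97M-V/def2-TZVP//B3LYP-D3(BJ)/def2-SVP in the gas phase that comes to -50.2 kcal/mol.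

There remains the distance of each barrier from the reference, taken in the same order of levels. First, set against B3LYP-D3(BJ)/def2-SVP, M06-2X/6-311+G(d,p)//B3LYP-D3(BJ)/def2-SVP raises the barrier, counted from the separated molecules, by 12.5 kcal/mol, both in electronic energy in the gas phase. Next, set against B3LYP-D3(BJ)/def2-SVP, M06-2X/def2-TZVP//B3LYP-D3(BJ)/def2-SVP raises the barrier, counted from the separated molecules, by 14.8 kcal/mol, both in electronic energy in the gas phase. Then, set against B3LYP-D3(BJ)/def2-SVP, PBE0-D3(BJ)/def2-TZVP//B3LYP-D3(BJ)/def2-SVP raises the barrier, counted from the separated molecules, by 5.0 kcal/mol, both in electronic energy in the gas phase. Finally, set against B3LYP-D3(BJ)/def2-SVP, ωB97M-V/def2-TZVP//B3LYP-D3(BJ)/def2-SVP raises the barrier, counted from the separated molecules, by 11.7 kcal/mol, both in electronic energy in the gas phase.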